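What does the barrier of this step come to in two kinds of calculation, and what do I allow for on a next step of its class?

Begin with the groups in `FC(F)(F)[C:4]#[N+:2][O-:6].C[C@H](Br)[CH:3]=[O:7]>>C[C@H](Br)[C@@H:3]1[O:6][N:2]=[C:4](C(F)(F)F)[O:7]1`: a trifluoromethyl group sits on C4 of the nitrile oxide, and a carbon bearing bromine and a methyl group sits next to C3 of the aldehyde. The step drawn here, read from left to right, is a 1,3-dipolar cycloaddition of a nitrile oxide to a carbonyl group.

In `[O-:6][N+:2]#[C:4]C(F)(F)F`, C4 is triply bonded to N2, which carries the formal positive charge, and the formal negative charge lies on O6, the oxygen bonded to N2. In `C[C@H](Br)[CH:3]=[O:7]`, C3 carries one hydrogen and a double bond to O7. Two bonds form, C4-O7 and O6-C3. C4-N2 drops to a double bond, and O7-C3 drops to a single bond. The product `C[C@H](Br)[C@@H:3]1[O:6][N:2]=[C:4](C(F)(F)F)[O:7]1` holds a new five-membered ring of C3, O6, N2, C4 and O7, with no formal charges. C3 now bears two ring oxygens, and C4 bears one ring oxygen and a double bond to N2.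

The geometries come from B3LYP-D3(BJ)/def2-SVP; the barriers, electronic energies in the gas phase, count from the separated molecules. 12.0 kcal/mol at B3LYP-D3(BJ)/def2-SVP, 14.3 kcal/mol at ωB97M-V/def2-TZVP: this step's barrier moves by +2.3 kcal/mol between the two. Eight of ten of the 69 steps of its class computed alike show a move between +1.5 kcal/mol and +3.0 kcal/mol, with a median of +2.2 kcal/mol: this step lies inside that span. For a next step of this class computed alike, add the class's median to its barrier at B3LYP-D3(BJ)/def2-SVP and allow 0.8 kcal/mol either way for the barrier at ωB97M-V/def2-TZVP: in the class itself that held for eight of ten or more of the steps. Taken as it is, this step's barrier at B3LYP-D3(BJ)/def2-SVP misses the one at ωB97M-V/def2-TZVP by 2.3 kcal/mol; the sum with the median, 14.2 kcal/mol, is 0.1 kcal/mol off, within the allowance. This step is itself among the 69 steps counted.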